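`C[Si](C)(C)[N:1]=[N+:9]=[N-:5].CC(=O)O[CH:3]=[CH2:6]`

Draw the two reactions side by side. In each, trimethylsilyl azide `C[Si](C)(C)[N:1]=[N+:9]=[N-:5]` adds across a terminal alkene: N1, the nitrogen that bears the silyl group, closes onto the methylene end C6, and the terminal nitrogen N5 closes onto C3. The two alkenes are `[CH2:6]=[CH:3]OC(C)=O` and `[CH2:6]=[CH:3]COC`. One change separates them, and it sits on C3, an atom that gains a bond. The acetoxy member has the ester oxygen bonded straight to C3. The methoxymethyl member has a methylene carbon on C3, and the ether oxygen sits on that methylene carbon.

From the structures one would expect the ester oxygen to feed its lone pair into the double bond. The forecaster reasoned that this polarisation would suit the azide and ease an uneven approach. The forecaster judged that the methylene carbon would insulate the ether oxygen from the double bond. It thought that this alkene would react like an ordinary terminal alkene. The forecaster expected the acetoxy member to have the lower barrier, and it guessed a figure for the gap.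

Barriers are counted from the separated molecules; unless something else is named they are given in electronic energy, in the gas phase, at ωB97M-V/def2-TZVP//B3LYP-D3(BJ)/def2-SVP. On the direction of the effect, the blind forecast that the acetoxy member would have the lower barrier does not hold: the barrier in electronic energy above the separated molecules at ωB97M-V/def2-TZVP//B3LYP-D3(BJ)/def2-SVP in the gas phase for the acetoxy member, 23.8 kcal/mol, is higher than that for the methoxymethyl member, 22.3 kcal/mol. The blind forecast of 2.0 kcal/mol for the gap by which the acetoxy member would lie below the other, both barriers taken in electronic energy above the separated molecules at ωB97M-V/def2-TZVP//B3LYP-D3(BJ)/def2-SVP in the gas phase, came out 3.5 kcal/mol too large. Side by side, the barrier in electronic energy above the separated molecules at ωB97M-V/def2-TZVP//B3LYP-D3(BJ)/def2-SVP in the gas phase of the acetoxy member lies 1.5 kcal/mol above that of the methoxymethyl member.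

Now the transition states, each with a ring of five reacting atoms. The bond to ask about is N5-C3, which closes on the carbon that carries the group; then comes N1-C6 at the methylene end. Both distances are read off the optimised structures. In the calculation, N1-C6 at the transition state of the acetoxy member, 2.07 Å, is shorter than N5-C3, 2.11 Å. The methoxymethyl member comes next: N1-C6 at the transition state of the methoxymethyl member, 2.10 Å, and N5-C3, 2.12 Å, are about the same.

Distances are one measure of progress, and bond orders are another. The bond orders are of Wiberg's kind, in the IAO basis, at B3LYP-D3(BJ)/def2-SVP. By that measure, at the transition state of the acetoxy member, N1-C6 and N5-C3 are about equally far along. Across the pair, the two members are about the same in the N1-C6 distance, the N5-C3 distance, the share of its change in bond order that N1-C6 has made and the share of its change in bond order that N5-C3 has made, all at the transition state. As for the place on the path, the transition state is early in both members.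

Each step ends in a five-membered ring, with N9 between N1 and N5. For these rings, the reaction energy in electronic energy between the separate, relaxed molecules of the two sides at ωB97M-V/def2-TZVP//B3LYP-D3(BJ)/def2-SVP in the gas phase for the methoxymethyl member, -25.3 kcal/mol, and that for the acetoxy member, -24.5 kcal/mol, are about the same. Last, the barrier in electronic energy above the separated molecules at B3LYP-D3(BJ)/def2-SVP in the gas phase for the methoxymethyl member, 16.6 kcal/mol, and that for the acetoxy member, 17.3 kcal/mol, are about the same.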